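`F/[CH:2]=[CH:5]/[CH:6]=[CH2:1].CC(=O)OC[CH:9]=[O:3]`

In this case a fluorine sits on C2, one end of the four-carbon chain, and C1 at the other end is a plain methylene end. On the partner, the aldehyde carbon C9 carries an acetoxymethyl group and is doubly bonded to O3. The step as drawn is `F/[CH:2]=[CH:5]/[CH:6]=[CH2:1].CC(=O)OC[CH:9]=[O:3]>>CC(=O)OC[C@H:9]1[C@@H:2](F)[CH:5]=[CH:6][CH2:1][O:3]1`.

As drawn, from left to right, this step is a hetero-Diels-Alder reaction of a diene with a heterodienophile.

Two bonds form, C2-C9 and C1-O3, and the product is a six-membered ring that holds O3, with the fluorine on C2 and the acetoxymethyl group on the neighbouring C9. In the drawn product C5-C6 rises to a double bond, while C2-C5, C6-C1 and C9-O3 each drop to a single bond. The saddle point of the step was optimised at B3LYP-D3(BJ)/def2-SVP, as were the minima on both sides; its reacting atoms form a ring of six atoms, and it is endo, with acetoxymethyl as the reference group. The levels ωB97X-D/6-311+G(d,p) and ωB97X-D/def2-TZVP are single points on those geometries.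

How high is this saddle point, and how far does the number differ from one level to the next? What does each single-point level do to the barrier of the geometry's own level?

Unless something else is named, an energy here is an electronic energy at B3LYP-D3(BJ)/def2-SVP in the gas phase and a barrier is counted from the separated molecules. For the first of the two single-point levels, in electronic energy in the gas phase, the change from B3LYP-D3(BJ)/def2-SVP to ωB97X-D/6-311+G(d,p)//B3LYP-D3(BJ)/def2-SVP raises the barrier, counted from the separated molecules, by 6.9 kcal/mol. For the second, in electronic energy in the gas phase, the change from B3LYP-D3(BJ)/def2-SVP to ωB97X-D/def2-TZVP//B3LYP-D3(BJ)/def2-SVP raises the barrier, counted from the separated molecules, by 8.7 kcal/mol.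

Now the barriers themselves, in the same order of levels. The geometry's own level gives the step a 17.0 kcal/mol barrier in electronic energy above the separated molecules at B3LYP-D3(BJ)/def2-SVP in the gas phase. The first single point assigns it a 23.9 kcal/mol barrier in electronic energy above the separated molecules at ωB97X-D/6-311+G(d,p)//B3LYP-D3(BJ)/def2-SVP in the gas phase. The second assigns it a 25.7 kcal/mol barrier in electronic energy above the separated molecules at ωB97X-D/def2-TZVP//B3LYP-D3(BJ)/def2-SVP in the gas phase.

What remains open is the energy of the whole step, from the two molecules to the ring. The calculation arrives at a reaction energy that comes to -28.8 kcal/mol in electronic energy between the separate, relaxed molecules of the two sides at B3LYP-D3(BJ)/def2-SVP in the gas phase. Next comes a reaction energy that comes to -28.1 kcal/mol in electronic energy between the separate, relaxed molecules of the two sides at ωB97X-D/6-311+G(d,p)//B3LYP-D3(BJ)/def2-SVP in the gas phase. The series closes with a reaction energy that comes to -26.4 kcal/mol in electronic energy between the separate, relaxed molecules of the two sides at ωB97X-D/def2-TZVP//B3LYP-D3(BJ)/def2-SVP in the gas phase.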